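`C[NH:3][N:4](O)[CH2:8][C:7]#[CH:1]`

Let us draw the ring in which everything happens. It has six atoms: H3, N3, N4, C8, C7 and C1, and we can trace it on the labelled reactant `C[NH:3][N:4](O)[CH2:8][C:7]#[CH:1]`. N3 carries a methyl group and the hydrogen H3. Its neighbour N4 carries a hydroxyl group and the methylene carbon C8. C8 is joined to C7, and C7 holds the triple bond to the terminal carbon C1. The ring is closed once H3 is counted as the link between N3 and C1.

Now the products. We get `C/[N:3]=[N:4]/O` and `[CH2:1]=[C:7]=[CH2:8]`, so one molecule gives two. Reading the two drawings side by side, C1-H3 forms, N3-H3 breaks and N4-C8 breaks. Around them the remaining ring bonds shift: N4-N3 rises to a double bond, C8-C7 rises to a double bond, and C1-C7 drops to a double bond. Six bonds in a ring of six atoms, each of them changing.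

What do we want to know? Does the carbon-nitrogen bond go in the same motion as the hydrogen transfer, or one after the other? Where on the path does the transition state lie? And how high is the climb?

Two conventions go on the board, and then we walk: the bond orders are of Wiberg's kind, in the IAO basis and the charges are IAO charges. For what comes next, energies are given in electronic energy at B3LYP-D3(BJ)/def2-SVP in the gas phase, unless something else is named, and a barrier is counted from the minimum at the reactant end of the path.

We start near the reactant end and look at three things: the distance from H3 to C1, the grip of N3 on H3, and the link from N4 to C8. The calculation gives a point where, 24% into the stretch of the path in which the bonds change, the electronic energy at B3LYP-D3(BJ)/def2-SVP in the gas phase stands at 21.3 kcal/mol above the minimum at the reactant end of the path; C1-H3 is 2.04 Å long (bond order 0.05), N3-H3 is 1.04 Å long (0.83), N4-C8 is 1.88 Å long (0.67).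

Where is the top? According to the calculation, the transition state comes at 58% of the stretch of the path in which the bonds change. For the height of the climb the calculation gives a barrier in electronic energy above the minimum at the reactant end of the path at B3LYP-D3(BJ)/def2-SVP in the gas phase that comes to 27.4 kcal/mol. On the same geometries it also gives a barrier in electronic energy above the minimum at the reactant end of the path at ωB97M-V/def2-TZVP//B3LYP-D3(BJ)/def2-SVP in the gas phase that comes to 37.5 kcal/mol.

Next we step past the top and look at the same three contacts again, with an eye on where H3 now sits between its two partners. The calculation gives a point where, 75% into the stretch of the path in which the bonds change, the electronic energy at B3LYP-D3(BJ)/def2-SVP in the gas phase stands at 14.5 kcal/mol above the minimum at the reactant end of the path; C1-H3 is 1.14 Å long (bond order 0.74), N3-H3 is 1.61 Å long (0.16), N4-C8 is 2.34 Å long (0.11).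

That leaves the question of sequence between the carbon-nitrogen bond and the hydrogen transfer. The calculation finds that along the path N4-C8 changes before C1-H3, and along the path N3-H3 lags behind N4-C8.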